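At the reactant end of the path stand two partners with no bond between them, and the whole step can be read off the drawing: `c1ccc([N+:9](=[CH2:2])[O-:4])cc1.O=[N+]([O-])[CH:8]=[CH2:7]>>O=[N+]([O-])[C@H:8]1[O:4][N:9](c2ccccc2)[CH2:2][CH2:7]1`. The step drawn here, read from left to right, is a 1,3-dipolar cycloaddition of a nitrone to an alkene.

One partner is `c1ccc([N+:9](=[CH2:2])[O-:4])cc1`. Its nitrogen N9 carries the phenyl ring, a double bond to the methylene carbon C2 and a single bond to O4; formally N9 is positive and O4 is negative. The other partner is `O=[N+]([O-])[CH:8]=[CH2:7]`. In it C8 bears the nitro group and a double bond to the terminal carbon C7, which holds two hydrogens.

The drawn product is `O=[N+]([O-])[C@H:8]1[O:4][N:9](c2ccccc2)[CH2:2][CH2:7]1`. Its ring has five members: O4, N9, C2, C7 and C8, with the phenyl ring still on N9 and the nitro group still on C8. Reading the two ends against each other, two bonds form, C2-C7 and O4-C8, each joining one partner to the other. C2-N9 drops to a single bond, and C7-C8 drops to a single bond. The formal charges on N9 and O4 are gone in the drawing, while the nitro group keeps its own. The transition state on this path is endo, the nitro group being the reference group.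

The drawing leaves the energies and the course of these bond changes open. The setting, unless another is named: electronic energy, B3LYP-D3(BJ)/def2-SVP, the gas phase, with a barrier measured from the complex of the two partners. For the bonds, the bond orders are of Wiberg's kind, in the IAO basis and the charges are IAO charges.

The atoms to watch along the path are C2 and C7 in one pair and O4 and C8 in the other. In the calculation, 25% into the stretch of the path in which the bonds change, the electronic energy at B3LYP-D3(BJ)/def2-SVP in the gas phase stands at 5.2 kcal/mol above the complex of the two partners; C2-C7 is 2.35 Å long (bond order 0.21), O4-C8 is 2.41 Å long (0.13).

Where does the transition state lie? The transition state is reached at 41% of the stretch of the path in which the bonds change. How far have the two forming bonds changed there? The two forming bonds have made 33% of their change in bond order at the transition state, on average: by that measure (under 40% early, over 60% late) it is early; where it lies on the way, in per cent of the stretch, is another measure. Which of the two, C2-C7 or O4-C8, has come further at that point? At the transition state, C2-C7 is further along than O4-C8.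

How high is the transition state? The calculation gives a 7.1 kcal/mol barrier in electronic energy above the complex of the two partners at B3LYP-D3(BJ)/def2-SVP in the gas phase. Beside it stands an 11.7 kcal/mol barrier in electronic energy above the complex of the two partners at ωB97M-V/def2-TZVP//B3LYP-D3(BJ)/def2-SVP in the gas phase.

Do C2-C7 and O4-C8 change together or one after the other? Along the path C2-C7 changes before O4-C8. Bond by bond, C2-C7 is half changed at 44% of the stretch of the path in which the bonds change, and O4-C8 is half changed at 70% of that stretch. Along the path the bonds change in one stage.

On the product side of the saddle point, the same pairs come up again: C2 with C7, and O4 with C8. On the computed path, 99% into the stretch of the path in which the bonds change, the electronic energy at B3LYP-D3(BJ)/def2-SVP in the gas phase stands at 23.3 kcal/mol below the complex of the two partners; C2-C7 is 1.56 Å long (bond order 0.97), O4-C8 is 1.52 Å long (0.90). From the point at 99% of that stretch the energy has 4.9 kcal/mol yet to fall to the minimum at the product end of the path. The step as drawn has a -28.2 kcal/mol reaction energy in electronic energy between the minima at the two ends of the path at B3LYP-D3(BJ)/def2-SVP in the gas phase.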